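`CC(=O)/[CH:7]=[N+:8](/C)[O-:4].c1cc([C:2]#[CH:1])ccn1>>CC(=O)[C@H:7]1[N:8](C)[O:4][C:2](c2ccncc2)=[CH:1]1`

`CC(=O)/[CH:7]=[N+:8](/C)[O-:4].N#CC[C:2]#[CH:1]>>CC(=O)[C@@H:7]1[N:8](C)[O:4][C:2](CC#N)=[CH:1]1`

Each of the two reactions drawn here, read from left to right, is a 1,3-dipolar cycloaddition of a nitrone to an alkyne.

One change separates the two drawings: the group on C2 of the alkyne, 4-pyridyl in the 4-pyridyl member and cyanomethyl in the cyanomethyl member. In the 4-pyridyl member, C2 is bonded straight to a pyridine ring, at the ring carbon para to the ring nitrogen. In the cyanomethyl member, C2 is bonded to a methylene carbon that carries a cyano group. Nothing else differs, apart from the hand drawn at C7 of the products, which is arbitrary: each reaction gives both enantiomers.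

The nitrone is the same molecule in both. C7 carries one hydrogen and an acetyl group and is double-bonded to N8. N8 carries a methyl group and the formal plus charge. O4 sits on N8 and carries the formal minus charge. The alkyne is terminal in both: C1 carries a hydrogen and is triple-bonded to C2.

Two bonds form in each member: C7-C1 and O4-C2. So the changed group stands directly on a reacting atom. No bond is drawn as breaking. C7-N8 drops to a single bond. C1-C2, triple in the alkyne, is double in the product. Each product is a five-membered ring, running C7, N8, O4, C2, C1, with no formal charges, the acetyl group on C7 and the methyl group on N8.

The energies in both media rest on the geometries optimised in the gas phase; either member's barrier starts from the separated molecules; two barriers that lie 1.0 kcal/mol or less apart count as too close to call; electronic energy and the level B3LYP-D3(BJ)/def2-SVP hold for every barrier here.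

The 4-pyridyl member's barrier stands at 7.4 kcal/mol and the cyanomethyl member's at 5.7 kcal/mol in the gas phase; the cyanomethyl member's is the lower by 1.7 kcal/mol.

In a conductor-like polarizable continuum model of acetonitrile, the 4-pyridyl member has a barrier of 10.6 kcal/mol and the cyanomethyl member one of 10.0 kcal/mol: the two lie 0.6 kcal/mol apart, too close to call.

The barriers move by +3.2 kcal/mol for the 4-pyridyl member and by +4.3 kcal/mol for the cyanomethyl member between the gas phase and the conductor-like model of acetonitrile; with its sign, as the cyanomethyl member's barrier less the 4-pyridyl member's, the gap reads -1.7 kcal/mol and then -0.6 kcal/mol: a move of 1.1 kcal/mol.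

For the 266 pairs counted in this class, which 274 reactions make up, the same change of medium moves a barrier by 4.0 kcal/mol in the median and a pair's gap by 0.4 kcal/mol, sizes without sign; eight of ten gaps move by 0.8 kcal/mol or less; counted over the 183 pairs whose gap is called in the gas phase: the same order in the conductor-like model of acetonitrile in 162, the other order in 1, too close to call in 20; this pair is among those counted.

If a further pair of this class is in question, the gap in the gas phase carries over to the conductor-like model of acetonitrile as it is, within 0.8 kcal/mol in eight cases of ten; against a gap's 0.4 kcal/mol, a barrier's own median move is 4.0 kcal/mol: twice as much or more; the 0.8 kcal/mol comes from the spread of the gaps' moves and holds nothing of the error of the continuum model.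

The gap of this pair moves by 1.1 kcal/mol, which lies beyond the 0.8 kcal/mol of eight in ten; and the order that is called in the gas phase cannot be called in the conductor-like model of acetonitrile.

How often such an estimate holds was counted on some computed cases of the class; for further cases it may hold less often.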